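Two carbon-carbon bonds have to be made in `N#C[C:9]1=[CH:3]C[CH:8]=[CH:5]1.N#C[C:1]#[CH:2]>>N#C[C:9]1=[CH:5][C@@H:8]2C[C@H:3]1[CH:2]=[C:1]2C#N`, C3-C2 and C8-C1, and none has to be broken. One reactant is a cyclopentadiene with a single cyano group: its five-membered carbon ring holds the diene chain C3, C9, C5, C8, and a methylene group links the chain ends C3 and C8. The cyano group stands on C9, an inner carbon of that chain, while C3, C5 and C8 each carry one hydrogen. The other reactant is cyanoacetylene, an alkyne with the cyano group on C1 and a hydrogen on C2. Of the four atoms that take up new bonds, C1 carries a cyano group itself, C3 has one on its neighbour C9, and C2 and C8 have none on a neighbouring ring atom of the diene or on themselves beyond what C1 brings to C8. Within the ring, C3-C9 and C5-C8 each drop to a single bond and C9-C5 rises to a double bond, and C2-C1 drops to a double bond. The product holds a new six-membered ring of C3, C2, C1, C8, C5 and C9, with the methylene group spanning C3 and C8, each of which now has four single bonds, one of them to hydrogen. We have computed 36 reactions of this reaction's class ourselves and counted them into a card (the numbers of one class's reactions, counted together); as drawn, each of them is a Diels-Alder reaction with an alkyne as the dienophile; all of them pair cyanoacetylene or dicyanoacetylene with a cyclopentadiene or a furan that bears one group, or with a 1,3-butadiene that bears one or two groups; each holds 10 to 11 non-hydrogen atoms in all. The level is ωB97M-V/def2-TZVP//B3LYP-D3(BJ)/def2-SVP in the gas phase, the energies are electronic, and a barrier counts from the separated molecules. On the card the middle eight tenths of the barriers run from 15.7 kcal/mol to 22.2 kcal/mol, around a median of 17.5 kcal/mol. As an estimate for a member left out, the median of the others has a mean absolute error of 2.0 kcal/mol; for 64% of the members it lies within two kcal/mol. The card's estimate for this reaction, made without it, comes to 17.4 kcal/mol. The calculation on this reaction itself puts the barrier at 17.5 kcal/mol. Against the card's middle eight tenths this barrier lies inside the span. The estimate missed by 0.1 kcal/mol, too low; that is smaller than the card's mean error of 2.0 kcal/mol. The two forming bonds go by length on the card: the shorter of each reaction with the shorter ones, the longer with the longer; at the saddle point, the shorter forming bond (C3-C2 here) spans 1.97 Å to 2.21 Å over the card's middle eight tenths, is estimated at 2.07 Å and calculated at 2.03 Å; the longer forming bond (C8-C1 here) spans 2.37 Å to 2.76 Å over the card's middle eight tenths, is estimated at 2.50 Å and calculated at 2.60 Å.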